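Which groups sit on or next to the reacting atoms of `CC(C)[C:3]1=[C:1](Cl)[C@H:6]2CC[C@@H:2]1[C:5]2=[O:7]>>CC(C)[C:3]1=[CH:2]CC[CH:6]=[C:1]1Cl.[C-:5]#[O+:7]`? A chlorine atom stands on C1 and an isopropyl group on C3, and C1 and C3 are joined by the ring double bond. Next to C1 lies C6, next to C3 lies C2, and each of these two bridgehead carbons carries one hydrogen. C6 and C2 are linked in three ways: through C1 and C3, through two methylene groups, and through the single carbonyl carbon C5, which bears O7. The skeleton holds seven ring carbons.

Are the two bonds to C5 alike? As drawn they differ. C6-C5 starts from the bridgehead beside the chlorine-bearing carbon, and C2-C5 starts from the bridgehead beside the isopropyl-bearing carbon. Both bridgeheads are stereocentres in the reactant.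

What leaves, and what stays? The product side has C5 and O7 as carbon monoxide, so C6-C5 and C2-C5 break, and no new bond joins atoms that were apart. The remaining carbons make a six-membered ring. C6-C1 rises to a double bond, C3-C2 rises to a double bond and C1-C3 drops to a single bond. The ring is now a diene, with C1 and C3 as the link between its two double bonds. C5-O7 rises to a triple bond. The chlorine atom stays on C1, the isopropyl group stays on C3, and C2 and C6 keep their hydrogens, with no stereocentre left in the ring.

What does it take to open both bonds to C5?

Each number in a solvent rests on single points at the gas-phase geometries, in electronic energy at B3LYP-D3(BJ)/def2-SVP, and is set against the gas phase; the barrier is counted from the minimum at the reactant end of the path; up to 0.5 kcal/mol counts as about the same. For this step the calculation finds a barrier of 35.1 kcal/mol in the gas phase.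

Acetonitrile raises the barrier by 1.7 kcal/mol in the conductor-like model and raises it by 2.8 kcal/mol in SMD. Toluene raises the barrier by 1.0 kcal/mol in the conductor-like model and raises it by 2.2 kcal/mol in SMD. Of the two solvents in the conductor-like model, acetonitrile gives the higher barrier, by 0.7 kcal/mol.

By charge is meant the IAO charge. The labelled atoms are the ring carbons C1, C2, C3 and C6, the carbonyl carbon C5 and its oxygen O7: at them C6-C5 and C2-C5 break, C6-C1 and C3-C2 rise to double bonds, C5-O7 rises to a triple bond and C1-C3 drops to a single bond. The labelled atoms bear 0.44 e less charge, whatever its sign, at the transition state than at the reactant end of the path. In every 100 steps computed alike whose labelled atoms bear over 0.10 e less charge, signs aside, at the transition state, acetonitrile in the conductor-like model lowers the barrier in 31, raises it in 33 and leaves it about the same in 36: this step belongs to the 33 with the higher barrier; in SMD acetonitrile raises this step's barrier.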